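`CC(C)/[CH:5]=[S+:4]/[O-:9].C/[CH:2]=[CH:7]/C=O`

Five atoms make up the ring in which the bonds change: C5, S4, O9, C2 and C7. Three of them come from one partner and two from the other, and the reaction as drawn is `CC(C)/[CH:5]=[S+:4]/[O-:9].C/[CH:2]=[CH:7]/C=O>>CC(C)[C@H:5]1[S:4][O:9][C@H:2](C)[C@H:7]1C=O`.

As drawn, from left to right, this step is a 1,3-dipolar cycloaddition of a sulfine (a thiocarbonyl oxide) to an alkene.

Read the left side atom by atom. In the sulfine `CC(C)/[CH:5]=[S+:4]/[O-:9]`, C5 carries a hydrogen and an isopropyl group and is doubly bonded to S4. S4 bears a formal positive charge and is joined to O9, which bears a formal negative charge. In the alkene `C/[CH:2]=[CH:7]/C=O`, C2 carries a methyl group, C7 carries the aldehyde group, and C2 and C7 are doubly bonded to each other.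

The right side is one ring, `CC(C)[C@H:5]1[S:4][O:9][C@H:2](C)[C@H:7]1C=O`, running C5, S4, O9, C2, C7 and back to C5, with no formal charges. Two bonds form, C5-C7 and O9-C2. C5-S4 drops to a single bond, and C7-C2 drops to a single bond. The isopropyl group stays on C5, the methyl group on C2 and the aldehyde group on C7. The transition state in the calculation is endo, with the aldehyde's carbonyl group s-trans to the reacting C7-C2 double bond.

Three questions stay open. Where on the path does the transition state lie, and how high is it? Do C5-C7 and O9-C2 change together or one after the other? And where does the path stand once the transition state is behind it?

Now for the path itself. What follows is electronic energy at B3LYP-D3(BJ)/def2-SVP in the gas phase wherever nothing else is named, with each barrier counted from the complex of the two partners. The charges are IAO charges and the bond orders are of Wiberg's kind, in the IAO basis.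

The two pairs of atoms to watch are C5 with C7 and O9 with C2, the ends of the two new bonds. At 2% of the stretch of the path in which the bonds change the electronic energy at B3LYP-D3(BJ)/def2-SVP in the gas phase is 4.6 kcal/mol above the complex of the two partners, with C5-C7 at 2.78 Å (bond order 0.04), O9-C2 at 2.48 Å (0.08).

The next place to look is the transition state. The transition state comes at 49% of the stretch of the path in which the bonds change. Judged by how far the bond changes have come, the transition state is early. The climb to it comes out as a 13.7 kcal/mol barrier in electronic energy above the complex of the two partners at B3LYP-D3(BJ)/def2-SVP in the gas phase. Beside that stands a 21.5 kcal/mol barrier in electronic energy above the complex of the two partners at ωB97M-V/def2-TZVP//B3LYP-D3(BJ)/def2-SVP in the gas phase. The path has a single stage.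

The second question concerns the two new bonds, each followed on its own. C5-C7 is half changed at 62% of the stretch of the path in which the bonds change, and O9-C2 is half changed at 53% of that stretch.

The third question looks past the transition state, with the same two distances to read. At 76% of the stretch of the path in which the bonds change the electronic energy at B3LYP-D3(BJ)/def2-SVP in the gas phase is 2.3 kcal/mol above the complex of the two partners, with C5-C7 at 2.05 Å (bond order 0.66), O9-C2 at 1.63 Å (0.79). At 76% of that stretch the path is not yet at its end: the energy there lies 27.9 kcal/mol above the minimum at the product end of the path. The step has a reaction energy in electronic energy between the minima at the two ends of the path at B3LYP-D3(BJ)/def2-SVP in the gas phase that comes to -25.6 kcal/mol. A basis as small as def2-SVP describes oxidised sulfur poorly. B3LYP-D3(BJ)/def2-SVP puts this step's reaction energy too low: on the same geometries ωB97M-V/def2-TZVP gives -22.5 kcal/mol.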